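`C[C:2](C)=[S+:9][O-:6].c1ccc(C[C:1]#[CH:3])nc1`

Two methyl groups sit on C2 of `C[C:2](C)=[S+:9][O-:6]`, which is thioacetone with an oxygen on its sulfur. C2 is double-bonded to S9, S9 bears a formal positive charge, and O6, joined to S9, bears a formal negative charge. C2 and O6 are the two ends of this three-atom chain, with S9 between them. The other molecule, `c1ccc(C[C:1]#[CH:3])nc1`, is a terminal alkyne, and C1 and C3 are the two ends of its triple bond. One hydrogen sits on the end carbon C3. On C1 sits a methylene group, and that methylene leads to the ring carbon next to the nitrogen of a pyridine. The pyridine ring is one atom removed from C1, with the methylene between them.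

The chain adds across the triple bond at both of its ends: the new bond C2-C1 forms, joining the carbon end to the substituted alkyne carbon, and the new bond O6-C3 forms at the oxygen end. C2-S9 drops to a single bond, and C1-C3 drops to a double bond. The product `C[C:2]1(C)[S:9][O:6][CH:3]=[C:1]1Cc1ccccn1` has a new ring of five atoms. In it C2 is a saturated ring carbon, C1 and C3 share the ring's double bond, and S9 and O6 carry no formal charge.

A card (the numbers of one class's reactions, counted together) of this reaction's class rests on 36 reactions that we have computed ourselves; each is, as drawn, a 1,3-dipolar cycloaddition of a sulfine (a thiocarbonyl oxide) to an alkyne; these reactions all pair a thiocarbonyl S-oxide with a terminal alkyne; of each the card counts the path that bonds the substituted carbon of the alkyne to the carbon end of the dipole. The setting: electronic energy, ωB97M-V/def2-TZVP//B3LYP-D3(BJ)/def2-SVP, the gas phase; a barrier is measured from the separated molecules. 22.4 kcal/mol is the card's median barrier, and 17.3 kcal/mol to 25.4 kcal/mol holds eight of ten of its barriers. The card checks itself: one member is left out and estimated by the median of the rest, and so each in turn; the mean miss is 3.2 kcal/mol, and for 31% of the members the estimate comes within two kcal/mol. The estimate for this reaction is 21.8 kcal/mol: the median of the members beside it. Computed, this reaction's barrier comes to 24.3 kcal/mol. The range of eight in ten of the card's barriers has this one inside it. The estimate missed by 2.5 kcal/mol, too low; that is smaller than the card's mean error of 3.2 kcal/mol. At the saddle point, C2-C1 measures 2.26 Å to 2.40 Å in eight of ten of the card's reactions, 2.32 Å by the card's estimate and 2.30 Å in the calculation; O6-C3 measures 1.99 Å to 2.11 Å in eight of ten of the card's reactions, 2.05 Å by the card's estimate and 2.05 Å in the calculation.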